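Which bonds change in this fluorinated ether, and how high is the climb?

Let us start with what the drawing itself tells you. Here is the step: `F/[C:2](=[CH:5]\COC[CH:9]=[CH2:1])[CH:4]=[CH2:3]>>F[C:2]1=[CH:4][CH2:3][CH2:1][C@@H:9]2COC[C@H:5]21`. The fluorine sits on C2, and C2 is bonded to both C5 and C4. C5 also carries a methylene group, and that methylene is joined through the ether oxygen to a second methylene on C9. C9 is doubly bonded to the terminal carbon C1, and C4 is doubly bonded to the terminal carbon C3. Two bonds form, C5-C9 and C3-C1. C5-C2, C3-C4 and C9-C1 drop to single bonds, and C2-C4 rises to a double bond. The drawn product holds a six-membered carbon ring fused to a five-membered ring that contains the oxygen. The step drawn here, read from left to right, is an intramolecular Diels-Alder reaction.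

What would one predict from these structures alone? The forecaster reasoned that neither reacting half carried a strong activating group, so the path should pass through a single transition state in one stage. It reasoned that the short tether would hold C5 and C9 close, so C5-C9 should change ahead of C3-C1. The forecaster expected a central transition state. It argued that the trans arrangement would twist the forming ring, and that the unactivated C9-C1 double bond would push the barrier up. The tether should also spare part of the cost of bringing the two ends together.

Now let us walk along the path. Energies are given in electronic energy at B3LYP-D3(BJ)/def2-SVP in the gas phase and a barrier is counted from the minimum at the reactant end of the path, unless something else is named. Keep in mind as well that the bond orders are of Wiberg's kind, in the IAO basis. Take C5-C9 and C3-C1 as the two bonds to watch: at 3% of the stretch of the path in which the bonds change, the electronic energy at B3LYP-D3(BJ)/def2-SVP in the gas phase is 9.4 kcal/mol above the minimum at the reactant end of the path, with C5-C9 at 2.59 Å (bond order 0.06), C3-C1 at 2.79 Å (0.06).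

Where does the transition state lie? 46% of the stretch of the path in which the bonds change lies before the transition state. The blind forecast that the transition state would be central does not hold: judged by how far the bond changes have come at the transition state, 35% on average (under 40% early, over 60% late), the transition state is early; the per cent of the stretch says where it lies on the way, which is another measure.

Do C5-C9 and C3-C1 change one after the other? The blind forecast that C5-C9 would change before C3-C1 along the path does not hold: along the path C3-C1 and C5-C9 change together. In numbers, C5-C9 is half changed at 55% of the stretch of the path in which the bonds change, and C3-C1 is half changed at 54% of that stretch. The blind forecast that the path would run in one stage holds: the path runs in one stage.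

How high is the climb? The calculation puts it at a barrier of 23.5 kcal/mol in electronic energy above the minimum at the reactant end of the path at ωB97M-V/def2-TZVP//B3LYP-D3(BJ)/def2-SVP in the gas phase. Beside it stands a barrier of 18.7 kcal/mol in electronic energy above the minimum at the reactant end of the path at B3LYP-D3(BJ)/def2-SVP in the gas phase. The blind forecast of 25.0 kcal/mol for the barrier in electronic energy above the minimum at the reactant end of the path at B3LYP-D3(BJ)/def2-SVP in the gas phase turned out 6.3 kcal/mol too high.

Come back to C5-C9 and C3-C1 once more: at 97% of the stretch of the path in which the bonds change, the electronic energy at B3LYP-D3(BJ)/def2-SVP in the gas phase is 22.3 kcal/mol below the minimum at the reactant end of the path, with C5-C9 at 1.65 Å (bond order 0.90), C3-C1 at 1.71 Å (0.95). The point at 97% of that stretch is not the path's end: its energy stands 15.9 kcal/mol above the minimum at the product end of the path. The computed step has a -38.2 kcal/mol reaction energy in electronic energy between the minima at the two ends of the path at B3LYP-D3(BJ)/def2-SVP in the gas phase.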